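In `O=C(C(F)(F)F)[C:2]#[N+:6][S-:3].N#CC[N:7]=[CH2:8]>>N#CC[N:7]1[S:3][N:6]=[C:2](C(=O)C(F)(F)F)[CH2:8]1` two bonds have to be made, C2-C8 and S3-N7, and none has to be broken outright.

The step drawn here, read from left to right, is a 1,3-dipolar cycloaddition of a nitrile sulfide to an imine. This way round is one of two ways in which these two partners could add; calculation alone does not settle which way such partners take in an experiment.

On the left, the nitrile sulfide `O=C([C:2]#[N+:6][S-:3])C(F)(F)F` is a chain of S3, N6 and C2. S3 bears the formal negative charge and N6 the formal positive charge, and a triple bond joins N6 to C2. C2 carries a trifluoroacetyl group, whose carbonyl carbon stands between C2 and the trifluoromethyl group. The imine `[CH2:8]=[N:7]CC#N` has a double bond between C8 and N7. C8 is a methylene end with two hydrogens, and N7 carries a cyanomethyl group, whose methylene carbon links N7 to the cyano group. On the right stands one neutral molecule, `N#CC[N:7]1[CH2:8][C:2](C(=O)C(F)(F)F)=[N:6][S:3]1`, with a five-membered ring of S3, N6, C2, C8 and N7. The new bond C2-C8 joins the former nitrile carbon to the methylene end of the imine, and the new bond S3-N7 joins sulfur to the imine nitrogen. C2-N6 drops to a double bond, and C8-N7 drops to a single bond. The formal charges on S3 and N6 are gone in the product.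

Each reaction energy is taken between the separate, relaxed molecules of the two sides; one set of geometries, optimised at B3LYP-D3(BJ)/def2-SVP, serves both levels; the energies are electronic, in the gas phase. For this step the calculation gives a reaction energy of -35.0 kcal/mol at B3LYP-D3(BJ)/def2-SVP and of -45.9 kcal/mol at ωB97M-V/def2-TZVP, a shift of -10.9 kcal/mol. Among the 69 steps counted for this class, the median shift is -5.4 kcal/mol, with eight of ten between -6.8 kcal/mol and -4.4 kcal/mol; this step is not among those counted; it lies under that span. As to a further step of the class, the estimate of the reaction energy at ωB97M-V/def2-TZVP is the value at B3LYP-D3(BJ)/def2-SVP less 5.4 kcal/mol, allowing 1.4 kcal/mol, as far as that span reaches from the median; the margin is on the shift between the two levels alone, not on how accurate either level is. This step by the rule: -35.0 kcal/mol less 5.4 kcal/mol comes to -40.4 kcal/mol; the calculation at ωB97M-V/def2-TZVP has -45.9 kcal/mol; the difference, 5.5 kcal/mol, is outside the margin.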